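On seeing `[O:2]([C:8]([CH:4]=[CH2:10])(C)C)[c:3]1[cH:7]cc(Cl)[c:6]([cH:5]1)NC(c1cncc(Cl)n1)=O>>C1=[CH:7][C:3](=[O:2])[C@@H:5]([C:6](NC(=O)c2cncc(Cl)n2)=C1Cl)[CH2:10][CH:4]=[C:8](C)C`, the forecaster thought of the six-membered ring that would have to give up its benzene bonding. In kind, the step is a Claisen rearrangement of an allyl aryl ether.

In the reactant, O2 joins ring carbon C3 to C8, and C8 carries two methyl groups and a vinyl group made of C4 and C10. C5 is the ring carbon between C3 and C6, and C6 bears the amide nitrogen. Between the two drawings, a new bond joins C10 to C5, and C8-O2 breaks. In the product, O2 is a ketone oxygen on C3, C4 and C8 share a double bond, C10-C4 has dropped to a single bond, and C5 bears one hydrogen and the new side chain.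

The forecaster reasoned that losing the benzene ring would make the step costly. It argued that in the gas phase no later tautomerisation should pay any of that cost back. The forecaster reasoned that the tertiary allylic centre C8 should have a weak bond to oxygen. It expected both methyl groups and the alkene to stabilise the allyl fragment as that bond stretched. It judged that the unsubstituted C10 should be an easy site for the new bond. It expected the trisubstituted alkene of the product to help further. The forecaster thought the amide beside C5 would hinder the new bond a little. It thought the nitrogen would also make C5 somewhat more nucleophilic. It concluded that these two effects should roughly cancel. It concluded that the barrier should sit some way under that of a plain allyl aryl ether.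

For the transition state, the forecaster reasoned that the tertiary C8-O2 bond would loosen easily. It expected bond breaking to run ahead of bond making. It expected C8-O2 to be strongly stretched there. It expected the forming C10-C5 bond to be even longer, in a loose arrangement of allyl and phenoxyl pieces.

Now the calculation. The neural network potential OrbMol v2 provided structures and energies. Numbers mean gas-phase electronic energy, counted from the reactant-side minimum.

This step carries a reaction energy of 7.5 kcal/mol, between the path's two minima. The climb comes out as a barrier of 32.7 kcal/mol. The blind forecast of 31.0 kcal/mol for the barrier lies 1.7 kcal/mol under the calculated value. The barrier rests on one starting conformer.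

Next, the bonding at the saddle point. The Wiberg bond orders were computed with GFN2-xTB. In the ring, the transition state has C3-C5 with a bond order of 1.18 in the transition state, C6-C5 with a bond order of 1.23 and C3-C7 with a bond order of 1.18. The oxygen on the ring shows O2-C3 with a bond order of 1.47. The three-carbon chain shows C4-C8 with a bond order of 1.42 and C10-C4 with a bond order of 1.48. The two bonds drawn as changing carry C10-C5 with a bond order of 0.34 and C8-O2 with a bond order of 0.24.

Now the lengths. The ether bond shows C8-O2 measuring 1.46 Å at the path's reactant end and C8-O2 measuring 2.17 Å at the transition state. The guess of 2.35 Å for C8-O2 is 0.18 Å longer than the calculated value. The new bond shows C10-C5 measuring 1.57 Å in the path's last minimum and C10-C5 measuring 2.17 Å in the transition structure. The forecast of 2.45 Å for C10-C5 is 0.28 Å longer than the calculated value. The potential imitates ωB97M-V in def2-TZVPD. A fit to DFT on related steps lowered the energy of the saddle point by three tenths of a kcal/mol.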